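The bonds to be made and broken between the labelled atoms stand in the reaction as drawn, `C[n:7]1[n:5][n:4][c:1](-c2ccc(C(F)F)cc2)[n:3]1>>C[N-:7][N+:3]#[C:1]c1ccc(C(F)F)cc1.[N:5]#[N:4]`. The step drawn here, read from left to right, is a loss of dinitrogen from a 2-substituted tetrazole to a nitrile imine. The two bonds that break are C1-N4 and N7-N5, and no pair of atoms that stands apart in the reactant is joined in the products. The reactant contains a five-membered ring of four nitrogen atoms and one carbon atom, C1. In this ring N7 is bonded to N5 and N3, N5 is bonded to N4, and N4 and N3 are each bonded to C1. A methyl group stands on N7, while N3, N4 and N5 carry no substituent. C1 bears a phenyl ring, and the para position of that ring carries a difluoromethyl group, a carbon with two fluorine atoms and one hydrogen. Breaking C1-N4 and N7-N5 releases N4 and N5 as dinitrogen, in which N5-N4 is drawn as a triple bond. The other product is an open chain: the methyl group on N7, N7 bonded to N3, N3 bonded to C1, and C1 bonded to the phenyl ring. C1-N3 is drawn there as a triple bond. C1 has three neighbours in the reactant and two in the chain, and the same count applies to N7. The chain carries a formal negative charge on N7 and a formal positive charge on N3, whereas the reactant and dinitrogen are drawn without formal charges. Every barrier is taken from the reactant at its lowest located minimum; a solvent model enters by single points alone, on the geometries optimised in the gas phase; one level serves throughout, B3LYP-D3(BJ)/def2-SVP, and the energies are electronic. In the gas phase this step's barrier is 44.6 kcal/mol; in a conductor-like polarizable continuum model of acetonitrile it is 47.3 kcal/mol; the shift with the change of medium is +2.7 kcal/mol. Looking at all 274 counted steps of this class, the median of the shifts is +3.0 kcal/mol, and +1.0 kcal/mol to +3.6 kcal/mol is the span of eight in ten; this step, itself counted, lies within that span. If a further step of this class is in question, the barrier in the gas phase plus 3.0 kcal/mol serves as the estimate of the one in the conductor-like model of acetonitrile, in most cases within 2.0 kcal/mol (so far does the span reach from its median); such a margin leaves the continuum model's own error aside; the margin of this class is larger than half of its median shift (2.0 kcal/mol against 3.0 kcal/mol): in eight of ten counted steps the barrier shifts the same way, by +1.0 kcal/mol at one end and +3.6 kcal/mol at the other. With this step's own numbers the rule reads 44.6 kcal/mol plus 3.0 kcal/mol, or 47.6 kcal/mol; computed in the conductor-like model of acetonitrile, the barrier is 47.3 kcal/mol, a distance of 0.3 kcal/mol, inside the margin; with nothing added the gap would be 2.7 kcal/mol.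

How often such an estimate holds was counted on some computed cases of the class; for further cases it may hold less often.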